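A blind forecast starts from the drawing alone: the structures and the bonds that change, with no number from any calculation. The step as drawn is `O=C1CC[N+:6](=[CH2:7])[N-:8]1.c1cc([C:3]#[CH:5])co1>>O=C1CC[N:6]2[CH2:7][CH:5]=[C:3](c3ccoc3)[N:8]12`. As drawn, from left to right, this step is a 1,3-dipolar cycloaddition of an azomethine imine to an alkyne. Partner A is `[CH2:7]=[N+:6]1CCC(=O)[N-:8]1`, which bears N6, C7 and N8, and partner B is `[CH:5]#[C:3]c1ccoc1`, which bears C3 and C5.

Anyone can read the basics off the drawing. Two bonds form, C7-C5 and N8-C3. C5-C3 drops to a double bond and C7-N6 drops to a single bond. The furan ring stands on C3, and C5 carries a hydrogen. The carbonyl group stands on N8, and C7 is a methylene end. The product has two five-membered rings that share a nitrogen-nitrogen bond.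

The forecaster reasoned that the carbonyl group would pull electron density from N8 and lower the empty orbital of partner A, and that this orbital would sit mainly on C7. It reasoned that the furan ring would raise the filled orbital of partner B and put its largest lobe on C5. It concluded that C7-C5 should be the more advanced bond at the transition state. N8-C3 was expected to be the longer of the two, since the nitrogen lone pair would be partly delocalized into the carbonyl group and C3 would be shielded by the furan ring. The forecaster judged that partner B should react less readily than an activated alkene. It thought that partner A would be quite reactive, and that polarisation of the triple bond would help. The forecaster inferred a figure for the barrier from these points. The forecaster concluded that the transition state would be central, with one bond moderately advanced and the other still loose.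

Now to the calculation. The saddle point carries a single imaginary frequency of 366i cm-1. Starting with the new carbon-carbon bond, the optimised structure has C7-C5 at 2.11 Å at the transition state, and the forecast of 2.15 Å for C7-C5 is 0.04 Å longer than the calculated value and counts as a hit. On the carbon-nitrogen side, the same structure has N8-C3 at 2.57 Å. The forecast of 2.45 Å for N8-C3 is 0.12 Å shorter than the calculated value and counts as a hit. For scale, the path ends with C7-C5 at 1.51 Å at the product end of the path and N8-C3 at 1.40 Å.

Next comes the bonding itself, and the bond orders are of Wiberg's kind, in the IAO basis and the charges are IAO charges, at B3LYP-D3(BJ)/def2-SVP. The saddle point has C7-C5 with a bond order of 0.38 at the transition state and N8-C3 with a bond order of 0.15. The old multiple bonds appear there as C7-N6 with a bond order of 1.38 and C5-C3 with a bond order of 2.46. C7-C5 has covered 37% of the way to its product bond order, and N8-C3 has covered 14% of the way to its product bond order. The two forming bonds have made 25% of their change in bond order on average. The blind forecast that the transition state would be central does not hold: this is an early transition state. The motion over the saddle point is worth a look too: of the stretching of the two forming bonds in the imaginary mode, C7-C5 makes up 87%.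

Now the cost of getting there. Unless something else is named, barriers are counted from the separated molecules and given in electronic energy, in the gas phase, at ωB97M-V/def2-TZVP//B3LYP-D3(BJ)/def2-SVP. Splitting the climb into distortion and interaction, the 11.3 kcal/mol of electronic energy to distort partner A, the 7.8 kcal/mol of electronic energy to distort partner B and the electronic interaction energy of -15.3 kcal/mol between them add up to the barrier of 3.8 kcal/mol in electronic energy above the separated molecules at B3LYP-D3(BJ)/def2-SVP in the gas phase. Over the whole step the calculation gives a -59.1 kcal/mol reaction energy in electronic energy between the separate, relaxed molecules of the two sides at ωB97M-V/def2-TZVP//B3LYP-D3(BJ)/def2-SVP in the gas phase. With a surrounding medium in the model, going from the gas phase to the SMD (solvation model based on density) continuum model of toluene at B3LYP-D3(BJ)/def2-SVP, in electronic energy, raises the barrier, counted from the separated molecules, by 1.8 kcal/mol. For the other medium, going from the gas phase to the SMD (solvation model based on density) continuum model of acetonitrile at B3LYP-D3(BJ)/def2-SVP, in electronic energy, raises the barrier, counted from the separated molecules, by 3.2 kcal/mol. For the barrier itself, on the geometries optimised at B3LYP-D3(BJ)/def2-SVP, the saddle point's and those of the minima on both sides, the barrier in electronic energy above the separated molecules in the gas phase comes to 3.8 kcal/mol at B3LYP-D3(BJ)/def2-SVP, 2.9 kcal/mol at B3LYP-D3(BJ)/6-31G(d), 8.7 kcal/mol at M06-2X/6-311+G(d,p), 6.5 kcal/mol at PBE0-D3(BJ)/def2-TZVP and 9.8 kcal/mol at ωB97M-V/def2-TZVP. The blind forecast of 12.0 kcal/mol for the barrier in electronic energy above the separated molecules at ωB97M-V/def2-TZVP//B3LYP-D3(BJ)/def2-SVP in the gas phase lies 2.2 kcal/mol over the calculated value.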